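The groups on and next to the reacting atoms can be read straight off the drawing: `C[N:9]1[C:5](=O)[CH2:1][C@@:2]1(C)c1cccc(C#N)c1>>C[N:9]=[C:5]=O.C[C:2](c1cccc(C#N)c1)=[CH2:1]`. As drawn, from left to right, this step is a [2+2] cycloreversion of a beta-lactam to an alkene and an isocyanate.

One molecule stands on the left, and its four-membered ring is made up of N9, C5, C1 and C2. N9 is an amide nitrogen with three carbon neighbours: C5, C2 and a methyl group, and it carries no hydrogen. C5 is the carbonyl carbon, double-bonded to its oxygen, with N9 and C1 as its ring neighbours. C1 is a plain methylene carbon with two hydrogens. C2 is a quaternary stereocentre with a methyl group and an aryl ring on it, and that aryl ring has a cyano group meta to the point of attachment.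

Two ring bonds break: C1-C5 and C2-N9. They are opposite edges of the ring and share no atom, and each of the four ring atoms sits in one of them. The ring therefore comes apart into two fragments, one holding N9 and C5, the other holding C1 and C2.

C1-C2 rises to a double bond, which makes a new alkene with a terminal methylene at C1, while C2 bears the methyl group and the aryl ring and is a stereocentre no longer. N9-C5 rises to a double bond, which gives the isocyanate, with the methyl group on N9 and C5 bearing two double bonds, one to N9 and one to oxygen.

Both barriers count from the reactant at its lowest located minimum, at B3LYP-D3(BJ)/def2-SVP, with geometries and harmonic frequencies of that level, as an ideal gas at 298.15 K and 1 atm; in this class one molecule passes through the saddle point. A Gibbs free energy of activation adds to the electronic barrier the changes in zero-point energy, thermal enthalpy and, times minus the temperature, entropy. The electronic barrier of this step, 46.9 kcal/mol, becomes 44.8 kcal/mol in free energy: the correction amounts to -2.1 kcal/mol. The median of the corrections over 46 counted steps of this class is -3.9 kcal/mol; between -4.8 kcal/mol and -2.3 kcal/mol lie four of five; the step told here lies over that range. A margin of 1.6 kcal/mol around the electronic barrier less 3.9 kcal/mol took in at least four in five of these steps: keep it for a further step. Here: 43.0 kcal/mol with the median correction, 44.8 kcal/mol by the calculation: 1.8 kcal/mol apart, outside the margin.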